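`C/[CH:5]=[CH:6]/[CH:8]=[CH:3]/Cl.FC[CH:9]=[O:7]`

The diene `C/[CH:5]=[CH:6]/[CH:8]=[CH:3]/Cl` carries a chlorine on C3 and a methyl group on C5, the two carbons at which new bonds form. Its partner is an aldehyde whose carbonyl carbon C9 bears a single carbon substituent. In the fluoro member this partner is `[O:7]=[CH:9]CF`, with a fluorine on the carbon attached to C9. In the 3,5-difluorophenyl member it is `O=CCc1cc(F)cc(F)c1`, where that same carbon carries the ring instead. The one change therefore stands next to a reacting atom and touches neither the diene nor the carbonyl group itself. The fluoro reaction as drawn is `C/[CH:5]=[CH:6]/[CH:8]=[CH:3]/Cl.FC[CH:9]=[O:7]>>C[C@H:5]1[CH:6]=[CH:8][C@@H:3](Cl)[C@@H:9](CF)[O:7]1`: C3-C9 and C5-O7 form, and a ring of six atoms closes.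

One would expect the aldehyde to be the electron-poor partner, and anything draining electron density from C9 and O7 should then lower the barrier. The forecaster reasoned that the fluorine would make C9 more electrophilic. It reasoned that an aryl ring one carbon away from C9 would withdraw less. The forecaster expected the benzyl group to lose something to its size and to recover part of this through attractive contact with the diene. It concluded that the fluoro member would have the lower barrier and guessed a figure for the gap.

Unless something else is named, an energy here is an electronic energy at ωB97M-V/def2-TZVP on geometries from B3LYP-D3(BJ)/def2-SVP in the gas phase and a barrier is counted from the separated molecules. On the order of the two members, the blind forecast that the fluoro member would have the lower barrier does not hold: the barrier in electronic energy above the separated molecules at ωB97M-V/def2-TZVP//B3LYP-D3(BJ)/def2-SVP in the gas phase for the 3,5-difluorophenyl member, 19.0 kcal/mol, is lower than that for the fluoro member, 21.5 kcal/mol. The blind forecast of 1.2 kcal/mol for the gap by which the fluoro member would lie below the other, both barriers taken in electronic energy above the separated molecules at ωB97M-V/def2-TZVP//B3LYP-D3(BJ)/def2-SVP in the gas phase, came out 3.7 kcal/mol too large. Going from the fluoro member to the 3,5-difluorophenyl member, the barrier in electronic energy above the separated molecules at ωB97M-V/def2-TZVP//B3LYP-D3(BJ)/def2-SVP in the gas phase of the 3,5-difluorophenyl member lies 2.5 kcal/mol below that of the fluoro member.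

The path studied for each member is the endo one, with the reacting atoms in a ring of six. The group that differs stands next to C9. The bond to ask about is C3-C9, and then C5-O7. The bond orders are of Wiberg's kind, in the IAO basis, at B3LYP-D3(BJ)/def2-SVP. The two members are about the same in the C3-C9 distance, the C5-O7 distance and the mean share of their change in bond order that the two forming bonds have made, all at the transition state. How evenly the two forming bonds share the change is a separate question, and the calculation assigns a synchronicity of 0.87 at the transition state of the fluoro member and a synchronicity of 0.82 at the transition state of the 3,5-difluorophenyl member. Along the path, the transition state is central in both members. At the end of the step, the reaction energy in electronic energy between the separate, relaxed molecules of the two sides at ωB97M-V/def2-TZVP//B3LYP-D3(BJ)/def2-SVP in the gas phase for the fluoro member, -30.9 kcal/mol, and that for the 3,5-difluorophenyl member, -31.0 kcal/mol, are about the same. For comparison, the barrier in electronic energy above the separated molecules at B3LYP-D3(BJ)/def2-SVP in the gas phase for the fluoro member, 15.9 kcal/mol, is higher than that for the 3,5-difluorophenyl member, 11.8 kcal/mol.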